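On seeing `CC(C)=N` and `CN(C)C(=O)O`, the forecaster thought of two groups trading places between two unsaturated carbons. The labelled reaction is `C[C:5](=N)[CH3:3].C[N:9](C)[C:8](=O)O>>[H]/N=[C:5](\C)[N:9](C)C.O=[C:8](O)[CH3:3]`. In the reactants the methyl carbon C3 is bonded to the imine carbon C5, and the dimethylamino nitrogen N9 is bonded to the carboxyl carbon C8. In the products, `[H]/N=[C:5](\C)[N:9](C)C` and `[CH3:3][C:8](=O)O`, C3 is bonded to C8 and N9 to C5. Two bonds form, C8-C3 and N9-C5. Two bonds break, C3-C5 and N9-C8. The four reacting atoms make up a ring of four atoms at the transition state.

How high would such an exchange stand? The forecaster pictured the methyl group bridging the two carbons, with the nitrogen bridging them on the other side. It reasoned that a saturated methyl carbon has neither a lone pair nor a pi system to support a bridging position. It argued further that the two spanned carbons carry partial double bonds to nitrogen and oxygen, and that these would have to reorganise as well. A very costly barrier was therefore expected.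

Where would the transition state lie between the two sides? The forecaster reasoned that the methyl carbon takes part about equally in the breaking and in the forming bond. The methyl group should then sit about evenly between C5 and C8. The breaking bond from C3 to C5 was expected to be clearly stretched, and the forming bond from C8 to C3 was expected to be only slightly longer than that. The forecaster concluded that the transition state would be central.

The RGD1 data set gives the saddle point and the energies: electronic energies at B3LYP-D3/TZVP in the gas phase, each side as the set optimised it, each molecule on its own. Ours, on the set's geometries, are the bond orders (Wiberg, IAO basis) and the IAO charges, at B3LYP-D3(BJ)/def2-SVP. The set assigned the saddle point to this reaction with a trained classifier, and it reports no path followed from it at a DFT level.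

What do the two bonds at the methyl carbon look like at the saddle point? The optimised structure has C3-C5 measuring 2.12 Å at the transition state. For this breaking bond, the forecast of 2.05 Å for C3-C5 was 0.07 Å too short, which counts as a hit. Its counterpart on the carboxyl side appears as C8-C3 measuring 2.33 Å. The forecast of 2.15 Å for C8-C3 was 0.18 Å too short.

What of the two bonds at the nitrogen? The same geometry shows N9-C5 measuring 1.57 Å and N9-C8 measuring 1.52 Å.

How do the bond orders divide among the four? Between the two forming bonds, the bond order of C8-C3 at the transition state, 0.23, is smaller than that of N9-C5, 0.78. Between the two breaking bonds, the bond order of C3-C5 at the transition state, 0.40, is smaller than that of N9-C8, 0.82. The methyl carbon is shared less evenly than the forecaster expected, with more bonding to C5 than to C8.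

How far has each bond come? On the forming pair: C8-C3 has made 23% of its change in bond order at the transition state, and N9-C5 has made 67% of its change in bond order. On the breaking pair: C3-C5 has made 61% of its change in bond order, and N9-C8 has made 31% of its change in bond order. Around the imine carbon and the carboxyl carbon the shares can be set side by side: at the transition state, N9-C5 is further along than C8-C3, and at the transition state, N9-C8 is less advanced than C3-C5. The spread among the four is expressed by a synchronicity of 0.73 at the transition state. As a single figure for the ring, the four forming and breaking bonds have made 46% of their change in bond order on average at the transition state. On where the saddle point stands between the two sides, the blind forecast that the transition state would be central holds: the transition state is central.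

How do the two sides compare in energy? The data set has a 9.9 kcal/mol reaction energy. For the way back it has a 77.1 kcal/mol reverse barrier above the separate products.

How high is the climb in the forward direction? The four-atom ring comes with a barrier of 87.0 kcal/mol above the separate reactants. Against that height, the blind forecast of 62.0 kcal/mol for the barrier was 25.0 kcal/mol too low.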